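How high is the barrier when a hydrogen on rhodium moves onto a bound alkene? We put the step on the board and read it from the metal outward: `[RhH:4]<-1(<-[CH:5](=[CH2:1]1)C(C)(C)OC[C@@H](CNC(C)(C)C)O)(<-[C-:3]#[O+])(<-[C-]#[O+])<-[P](C(C)C)(C(C)C)C(C)C>>[Rh:4]([C@H:5]([CH3:1])C(C)(OC[C@H](O)CNC(C)(C)C)C)(<-[C-:3]#[O+])(<-[P](C(C)C)(C(C)C)C(C)C)<-[C-]#[O+]` The step is an insertion of an alkene into a rhodium-hydrogen bond that gives the branched alkyl. We begin with the atoms around the metal. In the starting complex Rh4 holds triisopropylphosphine and two carbon monoxide ligands. A neural network potential named OrbMol v2 yielded both geometries and energies.

The remaining places on Rh4 hold H4 and the alkene C5-C1, gripped side-on. C1 is the terminal carbon. C5 carries a quaternary carbon with methyl groups, and from there an ether oxygen leads along a chain to a secondary alcohol and a tert-butylamino group. That chain stays away from the metal in the drawing, and we set it aside for now. As drawn, C1-H4 forms, and Rh4-H4 and Rh4-C1 break. After the step C1 is a methyl group, and Rh4 sits on C5 alone. At the start the alkene lies across the line from Rh4 to H4, so its turn is part of the climb.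

The drawing leaves questions open. How far is H4 from C1 at the saddle point? What happens to the bond between C5 and C1? What does the carbonyl at C3 do along the way?

We walk the three points, beginning with the hydrogen as it changes partners. Rh4-H4 runs from 1.55 Å before the step to 1.60 Å in the transition state, and C1-H4 goes from 1.61 Å in the transition structure to 1.11 Å after the step. Now we look at the grip of the metal on both alkene carbons. Rh4-C1 is 2.24 Å at the saddle point, and Rh4-C5 is 2.15 Å in the transition structure. The alkene bond comes next. C5-C1 goes from 1.40 Å before the step to 1.43 Å at the saddle point and to 1.54 Å after the step. Then we mark the angles around the moving hydrogen. At the saddle point the angle C5-Rh4-H4 comes to 76°, and the angle Rh4-H4-C1 measures 88° at the saddle. Last comes the carbonyl at C3, which stays on Rh4 throughout. At the saddle point Rh4-C3 is 1.96 Å; it is 1.92 Å before the step and 1.88 Å after the step.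

Now we turn to the energies. OrbMol v2 approximates ωB97M-V/def2-TZVPD, and a small network trained at that level on similar steps corrected its electronic energies. One arrangement of the ligands was computed. Barriers start from the starting minimum, in gas-phase electronic energy. The climb to the saddle point gives us a 13.3 kcal/mol barrier. One starting conformer stands behind the barrier. Counted from the start, the final form is 1.5 kcal/mol lower. Electronic energies contain no zero-point energy, and a hydrogen moves in this step.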